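How high is the barrier of the step on our board, and where does the step end? Let us write it out in full: `[CH2:6]=[CH:2][C:10]([O:8][c:5]1c([N+](=O)[O-])c[cH:4][c:1](-c2c(cc(N3C[C@@H](OC3=O)CO)cc2)F)[cH:11]1)(C)C>>C1[C@H](CO)OC(=O)N1c1cc(F)c(cc1)[C:1]1=[CH:4]C=C([N+]([O-])=O)[C:5](=[O:8])[C@@H:11]1[CH2:6][CH:2]=[C:10](C)C`

What happens here is a Claisen shift of an allyl aryl ether.

We begin with the drawing and take the bonds one at a time. One bond forms, C6-C11, and one breaks, C10-O8. Those two are only part of the bookkeeping. In the side chain, C2-C10 rises to a double bond and C6-C2 drops to a single bond. In the ring, C5-C11 and C11-C1 drop to single bonds, while C1-C4 becomes a double bond. Outside the ring, O8-C5 becomes a double bond, and C5 is now a ketone carbon.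

Now the neighbours of the reacting atoms. C10 carries two methyl groups. C6 is a bare methylene end. C11 is a ring carbon with one hydrogen, flanked by C5 and C1. C5 has a ring neighbour bearing the nitro group. C1 bears a fluorinated benzene ring, and that ring carries a five-membered cyclic carbamate with a hydroxymethyl group. In the product, C11 keeps its hydrogen and holds the side chain through C6.

This leaves us with some open questions. How long are the forming and the breaking bond at the saddle point? How far has each bond on our list changed there, in the chain and in the ring?

The computed structure shows C6-C11 measuring 2.18 Å and C10-O8 at 2.19 Å at the saddle. For scale, we place beside these C10-O8 at 1.47 Å at the reactant end of the path, and then C6-C11 at 1.58 Å at the end of the path.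

Now the bonding itself: the Wiberg bond orders were computed with GFN2-xTB. For the two bonds we began with, the saddle point shows a bond order of 0.33 for C6-C11 in the transition state and a bond order of 0.21 for C10-O8. On the side chain we read a bond order of 1.41 for C2-C10 and a bond order of 1.48 for C6-C2. Around C11 we read a bond order of 1.17 for C5-C11 and a bond order of 1.26 for C11-C1. Beside them stand a bond order of 1.50 for O8-C5 and a bond order of 1.49 for C1-C4.

We come back to our opening question, and so to the energies: counting starts at the minimum at the start of the path, with gas-phase electronic energy, save where noted. Behind the energies and coordinates stands the neural network potential OrbMol v2. For the climb to the saddle point, the computation shows a barrier of 31.5 kcal/mol. And where does the step end? The ketone on the right of our board comes with a 9.5 kcal/mol reaction energy, between the minima at either end. The path started from one starting conformer. The potential mimics ωB97M-V with def2-TZVPD. A shift fitted to DFT on steps of this kind lowered the energy of the saddle point by three tenths of a kcal/mol.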